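In the reaction as drawn, `COC(=O)[C:3]1=[CH:2][C@H:7]2[C@@](C)(SC)C[C@@H:4]1[O:5][C:6]2=O>>COC(=O)[C:3]1=[CH:4]C[C@](C)(SC)[CH:7]=[CH:2]1.O=[C:6]=[O:5]`, the methyl ester group sits on C3, which is joined to C4 and doubly bonded to C2. C4 bears one hydrogen and O5, and its other ring neighbour is a methylene carbon. C7 bears one hydrogen and the carbonyl carbon C6, and it is joined to C2 on one side. On its other side stands a carbon with no hydrogen that carries a methyl group and a methylthio group, and this carbon is also bonded to the methylene carbon. The reactant has a carbon ring of six atoms. C4 and C7 are linked a second way through O5 and C6, and C6 carries a doubly bonded oxygen of its own. Two bonds break in this reaction: C7-C6 breaks and C4-O5 breaks. O5 and C6 leave with that second oxygen as carbon dioxide, in which O5-C6 rises to a double bond. In the carbon ring, C7-C2 rises to a double bond, C3-C4 rises to a double bond, and C2-C3 drops to a single bond. What is new in the product ring is this pair of neighbouring double bonds, and C4 and C7 each now bear one hydrogen and nothing else outside the ring.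

30 reactions that we have computed ourselves make up a card (the numbers of one class's reactions, counted together) of this reaction's class: each is, as drawn, a retro-Diels-Alder loss of carbon dioxide from the bicyclic adduct of a 2-pyrone and an alkene; all of them start from the adduct of 2-pyrone or methyl 2-pyrone-5-carboxylate and a 1,1-disubstituted alkene. Electronic energies throughout, at ωB97M-V/def2-TZVP//B3LYP-D3(BJ)/def2-SVP in the gas phase; barriers are measured from the minimum at the reactant end of the path. With 38.0 kcal/mol as their median, eight of ten of the card's barriers fall between 35.9 kcal/mol and 39.7 kcal/mol. On its own members, one left out at a time, the card's estimate errs by 1.2 kcal/mol on the mean and stays within two kcal/mol for 80% of them. Estimated from the other members alone, this reaction's barrier is 38.1 kcal/mol. This reaction's calculated barrier is 35.8 kcal/mol. Held against the range that eight in ten of the card's barriers fill, this barrier lies at its lower edge, within 0.1 kcal/mol of that end. By 2.3 kcal/mol the estimate is too high: a miss larger than the card's mean error, 1.2 kcal/mol. At the saddle point, eight of ten of the card's reactions show C7-C6 at 1.77 Å to 1.84 Å; estimate 1.82 Å, calculation 1.80 Å; eight of ten of the card's reactions show C4-O5 at 2.11 Å to 2.23 Å; estimate 2.16 Å, calculation 2.13 Å.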